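Which bonds have to be made and which broken to get from the left side to the right side of `C/[N:2]=[N+:3](\C)[N-:5]C(=O)C(F)(F)F.CCO[C:4]#[CH:9]>>CCO[C:4]1=[CH:9][N:2](C)[N:3](C)[N:5]1C(=O)C(F)(F)F`?

Two bonds have to be made, N2-C9 and N5-C4, and none has to be broken outright. Two separate molecules stand on the left, and one stands on the right. The step drawn here, read from left to right, is a 1,3-dipolar cycloaddition of an azimine to an alkyne.

One molecule on the left, `C/[N:2]=[N+:3](\C)[N-:5]C(=O)C(F)(F)F`, is a chain of three nitrogens, and N2 and N5 are the two ends of that chain. A double bond joins N2 to N3, and N2 carries a methyl group. N3 carries another methyl group and the formal positive charge, and a single bond joins it to N5. N5 carries the formal negative charge and a trifluoroacetyl group, bound through its carbonyl carbon. The other molecule, `[CH:9]#[C:4]OCC`, is ethoxyethyne: C4 and C9 share a triple bond, C4 carries the ethoxy group through its oxygen, and C9 carries one hydrogen.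

The product, `CCO[C:4]1=[CH:9][N:2](C)[N:3](C)[N:5]1C(=O)C(F)(F)F`, is one neutral molecule with a five-membered ring made of N2, N3, N5, C4 and C9. In that ring N2-N3 drops to a single bond, and the link between C4 and C9 is a double bond on the product side. Both formal charges are gone, and each of the three nitrogens has three single bonds.

Electronic energies in the gas phase are used throughout; each reaction energy is taken between the separate, relaxed molecules of the two sides; the geometries come from B3LYP-D3(BJ)/def2-SVP and stay the same at both levels. This step's reaction energy reads -67.3 kcal/mol at B3LYP-D3(BJ)/def2-SVP and -56.4 kcal/mol at B3LYP-D3(BJ)/def2-TZVP: a shift of +10.9 kcal/mol. In this class, with 413 steps counted, shifts run from +7.8 kcal/mol to +11.4 kcal/mol in eight cases of ten, with a median of +9.5 kcal/mol; among those counted, this step lies inside that span. As to a further step of the class, add 9.5 kcal/mol to its reaction energy at B3LYP-D3(BJ)/def2-SVP to estimate the one at B3LYP-D3(BJ)/def2-TZVP, give or take 1.9 kcal/mol (how far that span reaches from its median); the margin is on the shift between the two levels alone, not on how accurate either level is. Worked on this step, -67.3 kcal/mol plus 9.5 kcal/mol makes -57.8 kcal/mol; at B3LYP-D3(BJ)/def2-TZVP the calculation gives -56.4 kcal/mol; the two values lie 1.4 kcal/mol apart, inside the margin.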